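Question: in the step `[H]/[N:5]=[C:6](/[CH:9]=[CH:8]\C)[NH2:3]>>C[C@@H:8]([CH:9]=[C:6]=[NH:5])[NH2:3]`, which bonds change, what is its barrier in two kinds of calculation, and what is to be allowed for on a next step of its class?

As drawn, the step starts from an amidine: C6 carries the amino group at N3, the imine nitrogen N5 with its one hydrogen, and a propenyl chain attached through C9. By its class are meant the steps of two public data sets, computed anew, that share its pattern of bonds formed, broken and changed in order between the same elements. In that chain, C9 bears one hydrogen and is joined by a double bond to C8, which bears one hydrogen and the methyl group. N3 bears two hydrogens. The amino nitrogen sits on C6, and C8 lies two bonds from C6 by way of C9.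

The amino group passes from C6 to C8 across that short chain. N3-C8 forms and C6-N3 breaks, so one bond forms and one breaks, both at the same nitrogen. In the same step C9-C8 drops to a single bond and C6-C9 rises to a double bond. C6-N5 is drawn as a double bond on both sides of the arrow. Every hydrogen stays on the atom that bears it in the reactant. At the saddle point N3, C6, C9 and C8 form a ring of four atoms, and C6-N5 lies outside that ring.

New in `C[C@H:8]([NH2:3])[CH:9]=[C:6]=[NH:5]` is a ketenimine unit: C6 now bears just C9 and N5, with a double bond to each, and C9 has C8 as a saturated neighbour. C8 now bears the amino group, the methyl group and one hydrogen, and it is drawn as a stereocentre.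

Gas phase, electronic energies, barriers from the minimum at the reactant end of the path; the geometries come from B3LYP-D3(BJ)/def2-SVP. 68.3 kcal/mol at M06-2X/def2-TZVP, 66.8 kcal/mol at ωB97M-V/def2-TZVP: this step's barrier moves by -1.5 kcal/mol between the two. Of its class 181 steps are computed alike: for them that move has a median of -1.5 kcal/mol, and eight of ten lie between -2.2 kcal/mol and -0.9 kcal/mol: this step lies inside that span. Add the class's median to a barrier at M06-2X/def2-TZVP: in eight of ten or more of these steps the sum lay within 0.7 kcal/mol of the barrier at ωB97M-V/def2-TZVP; on a next step of the class allow for as much. For this step too the sum came within the allowance: 66.8 kcal/mol, 0.0 kcal/mol from its barrier at ωB97M-V/def2-TZVP; without the median added the miss is 1.5 kcal/mol; this step is itself among the 181 steps counted.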